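Look at the drawing with me: `C[C:8]([CH3:6])=[C:1](C)[C:5](c1ccc(C#N)cc1)=[O:3]>>C[C:8](=[CH2:6])/[C:1](C)=[C:5](/c1ccc(C#N)cc1)[OH:3]`. What sits on the reacting atoms? The reactant is an enone. C6 is a methyl carbon, and H6 is one of its three hydrogens. That methyl group stands on C8, and C8 also carries another methyl group, which bears no label. C8 is double-bonded to C1, and C1 bears a methyl group of its own and is joined to the carbonyl carbon C5. C5 carries the carbonyl oxygen O3 and a benzene ring, with a cyano group para to C5 on that ring. The step drawn here, read from left to right, is a [1,5] sigmatropic shift of hydrogen from a methyl group, cis to the carbonyl group, to the oxygen of an enone or enal, giving a dienol. Which atoms does the hydrogen link? Walk the chain from C6 through C8, C1 and C5 to O3, and you count five atoms, with H6 passing from one end of the chain to the other. What is lost and what is new? The H6-C6 bond breaks and the H6-O3 bond forms. C6-C8 rises to a double bond, and C8-C1 drops to a single bond. C1-C5 rises to a double bond, and C5-O3 drops to a single bond. And what do the end atoms bear in the dienol `[CH2:6]=[C:8](C)/[C:1](C)=[C:5](\[OH:3])c1ccc(C#N)cc1`? C6 is a methylene end with two hydrogens, and O3 is the oxygen of a hydroxyl group on C5. Electronic energies in the gas phase, barriers from the reactant at its lowest located minimum; both levels on geometries from B3LYP-D3(BJ)/def2-SVP. At B3LYP/def2-SVP this step's barrier is 27.8 kcal/mol, at B3LYP-D3(BJ)/def2-SVP 27.6 kcal/mol: a move by -0.2 kcal/mol. The class's own record, 225 steps computed alike: a median move of -0.3 kcal/mol, eight of ten from -0.6 kcal/mol to +0.2 kcal/mol: this step lies inside that span. A small median move, -0.3 kcal/mol: the allowance is what to mind; the barrier at B3LYP-D3(BJ)/def2-SVP of a next step computed alike is estimated by its barrier at B3LYP/def2-SVP with the class's median added, give or take 0.5 kcal/mol: eight of ten or more of the steps counted came within the allowance. Before anything is added, this step's two barriers stand 0.2 kcal/mol apart; once the median is added the distance is 0.1 kcal/mol (the sum: 27.5 kcal/mol): within the allowance. The 225 steps counted include this step.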